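Look at what the forecaster had in front of it: the structures, the bonds that change, the level, the medium and the question asked. It had no length, no bond order and no energy from the calculation. You start from the same view, so here is the step as drawn: `[cH:7]1[cH:4][cH:11][n:9][n:5][cH:8]1.CNC(=O)[CH:6]=[CH2:10]>>CNC(=O)[C@@H:6]1[C@@H:8]2[CH:7]=[CH:4][C@@H:11]([N:9]=[N:5]2)[CH2:10]1`.

The step drawn here, read from left to right, is a Diels-Alder reaction of an azine with an alkene.

Partner A is `[cH:7]1[cH:4][cH:11][n:9][n:5][cH:8]1`, which bears C4, N5, C7, C8, N9 and C11, and partner B is `[CH2:10]=[CH:6]C(=O)NC`, which bears C6 and C10. What can you read off the drawing? Follow the ring of partner A round and you meet C7, C4, C11, N9, N5 and C8, a ring of six atoms. Two bonds form, C11-C10 and C8-C6. C10-C6 drops to a single bond. N9-N5 rises to a double bond, and so does C7-C4. In the product, N9 and N5 form a bridge between C11 and C8. The amide group stands on C6, and C10 is the unsubstituted end of the double bond.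

What would someone reason from this alone? The forecaster reasoned that C10 would carry the larger coefficient in the accepting orbital and would be the easier end to reach. It expected C11-C10 to be the shorter forming bond at the transition state. The forecaster expected C8-C6 to stay longer since it would have to form at the carbon bearing the amide group. Both should stand clearly longer than finished bonds. The forecaster judged the transition state central, with bond formation part of the way along and the delocalisation of the ring only partly lost. The forecaster thought the cost of the barrier would lie mainly in that lost delocalisation. It expected the locking of two partners into one arrangement to add to that cost.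

Now turn to the calculation, and begin with the geometry. The optimised saddle point has C11-C10 at 2.01 Å at the transition state. The forecast of 2.15 Å for C11-C10 is 0.14 Å longer than the calculated value and counts as a hit.

And at the carbon that bears the amide group? The same structure shows C8-C6 at 2.19 Å. The forecast of 2.40 Å for C8-C6 is 0.21 Å longer than the calculated value.

How do these compare with finished bonds? The path ends with C11-C10 at 1.56 Å at the product end of the path and C8-C6 at 1.57 Å.

Next, look at the bonds through their orders. The charges are IAO charges and the bond orders are of Wiberg's kind, in the IAO basis, at B3LYP-D3(BJ)/def2-SVP. The saddle point carries a bond order of 0.49 for C11-C10 at the transition state and a bond order of 0.38 for C8-C6. Inside the old ring you meet a bond order of 1.68 for N9-N5 and a bond order of 1.62 for C7-C4. How far have the forming bonds come? C11-C10 stands at 51% of its change in bond order, and C8-C6 stands at 41% of its change in bond order. On average the two forming bonds stand at 46% of their change in bond order. The calculation assigns a synchronicity of 0.89 at the transition state. Along the path the bonds change in one stage. The blind forecast that the transition state would be central holds: the transition state is central.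

What does it cost to bend the two molecules into this shape? Unless something else is named, an energy here is a free energy (low modes after Grimme, 1 atm) at ωB97M-V/def2-TZVP on geometries from B3LYP-D3(BJ)/def2-SVP in the gas phase, and a barrier is counted from the complex of the two partners. For the ring, the calculation arrives at 27.1 kcal/mol of electronic energy to distort partner A into its transition-state shape at B3LYP-D3(BJ)/def2-SVP in the gas phase. The alkene partner comes in at 12.6 kcal/mol of electronic energy to distort partner B into its transition-state shape at B3LYP-D3(BJ)/def2-SVP in the gas phase. Set beside these stands an electronic interaction energy of -21.1 kcal/mol between the two distorted partners at the transition state at B3LYP-D3(BJ)/def2-SVP in the gas phase.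

What about the frontier orbitals? The gap from the HOMO of partner A to the LUMO of partner B at B3LYP-D3(BJ)/def2-SVP, 5.3 eV, and the gap from the HOMO of partner B to the LUMO of partner A at B3LYP-D3(BJ)/def2-SVP, 5.3 eV, are about the same.

Where does the step end? Its two minima are separated by a reaction energy of 0.6 kcal/mol in free energy (low modes after Grimme, 1 atm) between the minima at the two ends of the path at ωB97M-V/def2-TZVP//B3LYP-D3(BJ)/def2-SVP in the gas phase.

That leaves the height of the climb, which you can follow across the functionals. With the saddle point and the minima on both sides kept as optimised at B3LYP-D3(BJ)/def2-SVP, the barrier in free energy (low modes after Grimme, 1 atm) above the complex of the two partners in the gas phase comes to 32.4 kcal/mol at B3LYP-D3(BJ)/def2-SVP, 31.7 kcal/mol at B3LYP-D3(BJ)/6-31G(d), 31.6 kcal/mol at M06-2X/def2-TZVP, 28.7 kcal/mol at PBE0-D3(BJ)/def2-TZVP and 32.4 kcal/mol at ωB97M-V/def2-TZVP. The blind forecast of 32.0 kcal/mol for the barrier in free energy (low modes after Grimme, 1 atm) above the complex of the two partners at ωB97M-V/def2-TZVP//B3LYP-D3(BJ)/def2-SVP in the gas phase lies 0.4 kcal/mol under the calculated value and counts as a hit.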